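In `C[CH:2](C)[CH:1]=[O:13].O[CH:6]=[O:9]>>C[C:2]1(C)[O:9][CH:6](O)[O:13][CH2:1]1`, the first reaction of this discussion, an aldehyde meets a carboxylic acid. The aldehyde is isobutyraldehyde. C1 is its carbonyl carbon and O13 its carbonyl oxygen; C2 is the neighbouring carbon, the branch point that bears two methyl groups; H2 is the hydrogen on C2. The acid is formic acid. C6 is its one carbon, which carries a hydroxy group and a hydrogen of its own, and O9 is its carbonyl oxygen.

In `C[CH:4]=[O:3].C=[CH:5][O:14]O>>C=[CH:5][O:3][C@@H:4](C)[O:14]O`, the second reaction, acetaldehyde meets vinyl hydroperoxide. C4 is the carbonyl carbon of acetaldehyde, with a methyl group and a hydrogen on it, and O3 is its carbonyl oxygen. C5 is the inner carbon of the vinyl group, joined by its double bond to a methylene end. O14 is the oxygen bound to C5, and the hydroxy group of the hydroperoxide hangs on O14.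

Now the changes in isobutyraldehyde and formic acid, atom by atom. H2 leaves C2 and ends on the neighbouring C1: C2-H2 breaks and C1-H2 forms. C1 keeps the hydrogen it already bore and now has the former H2 beside it. C2, left without a hydrogen, takes the carbonyl oxygen of the acid: C2-O9 forms, and C6-O9 drops to a single bond. At the other side of the acid, C6 takes the aldehyde oxygen: C6-O13 forms, and C1-O13 drops to a single bond. Three bonds form, one breaks, and two carbon-oxygen double bonds become single bonds, all in the same step. The reacting atoms form a ring of six atoms at the transition state.

The product is a five-membered ring of C1, C2, O9, C6 and O13. C1 and C2 remain joined in it. C1 is now a methylene carbon, C2 bears its two methyl groups and O9, and C6 holds three oxygens, the hydroxy group among them, beside its hydrogen. The product has no double bond left.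

Acetaldehyde and vinyl hydroperoxide exchange partners in a different way. C5-O14 breaks, which parts the vinyl group from the hydroperoxide oxygen. C5 binds the carbonyl oxygen instead: O3-C5 forms. O14 goes to the carbonyl carbon: C4-O14 forms, and C4-O3 drops to a single bond. Two bonds form and one breaks, in the same step, and the reacting atoms form a ring of four atoms at the transition state.

The product is an open chain. C4 now carries its methyl group, its hydrogen, O3 and O14, and it is drawn as a stereocentre. O3 links C4 to the vinyl group, whose double bond to the methylene end stays as drawn. O14 still holds its hydroxy group, and the oxygen-oxygen bond of the hydroperoxide stays intact. What is new is a vinyl ether oxygen where a carbonyl group stood, and a hydroperoxide group on a saturated carbon.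

The drawings have one thing plainly in common: each reaction opens the carbonyl group of an aldehyde, and the oxygen of that group ends bound to a carbon of the partner. The partners themselves are unlike, a carboxylic acid in one case and a hydroperoxide in the other, and one product is a ring while the other is a chain that keeps a carbon-carbon double bond. Bonds to hydrogen stand all over both drawings: on the methyl groups, on the aldehyde carbons and on the hydroxy groups, and in the second reaction on the vinyl group too. Read side by side, one or more of the bonds that form or break in the first reaction end at a hydrogen atom, in the second reaction none does; both start from two molecules and end as one; the two are paired because their electronic barriers lie within 5.0 kcal/mol, their heavy atoms within three, they share no molecule and are not of one class.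

Each barrier is counted from the separated molecules; all stand at ωB97M-V/def2-TZVP on geometries from B3LYP-D3(BJ)/def2-SVP in the gas phase. Temperature 298.15 K; zero-point and thermal terms from a frequency calculation at B3LYP-D3(BJ)/def2-SVP. The barrier of the first reaction, kind by kind, in kcal/mol: 57.4 (electronic energy), 56.2 (with zero-point energy), 55.7 (enthalpy), 68.7 (free energy, harmonic, 1 atm), 66.8 (free energy, low modes after Grimme, 1 M). For the second reaction, in kcal/mol: 58.3 in electronic energy, 59.2 with zero-point energy, 58.3 as an enthalpy, 71.6 as a free energy (harmonic, 1 atm), 69.8 as a free energy (low modes after Grimme, 1 M). From 1 atm to 1 M both free-energy barriers fall by 1.9 kcal/mol at 298.15 K (RT ln 24.46): in each reaction two molecules become one saddle point. The low modes' treatment after Grimme moves the first reaction's barrier by 0.0 and the second's by +0.1 kcal/mol in the last step, apart from the standard state.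

In electronic energy the two barriers lie within 1.0 kcal/mol of each other; in free energy (low modes after Grimme, 1 M) the second reaction's is the higher by 3.0 kcal/mol. Zero-point energy gives -2.1, the step to enthalpy +0.4, the step to free energy -0.3 and the last step -0.1 kcal/mol to the first reaction's barrier less the second's: in sum -2.1 kcal/mol, from -0.9 kcal/mol in electronic energy to -3.0 kcal/mol in free energy (low modes after Grimme, 1 M); a plus raises the first reaction's barrier against the second's. The largest of the four parts is that of zero-point energy; that step leads in 57 of every 100 pairs of this kind (a hydrogen at the changing bonds in one reaction alone; both from two molecules to one) chosen as this one is, computed alike, in which one step leads at all. With zero-point energy the first reaction's barrier changes by -1.2 and the second reaction's by +0.9 kcal/mol: the lower step is the first reaction's.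

C2-H2 sits in isobutyraldehyde, on the branched carbon that bears the two methyl groups and adjoins the carbonyl carbon. Before anything changes the first reaction has ten bonds to hydrogen as drawn, the second eight. Above 2,500 cm-1 the first reaction has ten modes in the two separate molecules and nine at the saddle point, the second eight and eight; in both the first count equals the number of bonds to hydrogen atoms; in the first reaction one bond to hydrogen breaks, C2-H2, and one such mode is missing at the saddle point; in the second reaction none breaks and none is missing. Of the two zero-point steps the modes above 2,500 cm-1 give -4.1 in the first reaction and +0.2 kcal/mol in the second, the lower in the first reaction; all other modes together give +2.9 in the first and +0.7 kcal/mol in the second. The zero-point step is the lower where a hydrogen is among the atoms whose bonds form or break, as in 67 of 100 pairs of this kind; here every pair of the kind is counted, whichever step leads, and only the two zero-point steps are compared. Stretches of bonds to hydrogen make up the modes above 2,500 cm-1; the first reaction's saddle point has one such stretch fewer than the two separate molecules, that of the bond to hydrogen that breaks, and that stretch's zero-point energy comes off the barrier; the modes above 2,500 cm-1 put 4.3 kcal/mol between the two zero-point steps, and all other modes together close 2.2 kcal/mol of that gap again.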